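A: Start from the step as drawn, `CC(C)(C)[C:10]1=[CH:1][C@H:6]2[O:2][C:4](=O)[C@:5]1(F)[CH:8]=[CH:3]2>>O=[C:4]=[O:2].CC(C)(C)[c:10]1[c:5](F)[cH:8][cH:3][cH:6][cH:1]1`. C4 is the lactone carbonyl carbon, bonded to O2 and to the fluorine-bearing bridgehead C5. O2 leads on to the other bridgehead, C6. The bonds C5-C4 and C6-O2 break, carbon dioxide leaves, and the six remaining ring carbons end up as a fluorinated benzene ring.

B: Where does the group that varies stand?

A: On C10, which loses no bond itself. C10 is bonded to C5 and double-bonded to C1, so the group stands one atom away from the breaking C5-C4. The drawing above carries tert-butyl there. The partner carries 4-nitrophenyl, `O=C1O[C@H]2C=C[C@]1(F)C(c1ccc([N+](=O)[O-])cc1)=C2`.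

B: What would one expect from the structures alone?

A: The forecaster reasoned that C10 would lie in the developing ring. The forecaster expected conjugation between the two rings to grow as that ring took shape. That extra conjugation should lower the transition state relative to the reactant. The forecaster argued that the nitro group would help the aryl ring accept electron density released as C5-C4 lengthens. The forecaster judged that a tert-butyl group would offer no conjugation at all. The forecaster concluded that the 4-nitrophenyl member should have the lower barrier, and it expected a gap of definite size between the two.

B: The energies, then.

A: Unless something else is named, an energy here is an electronic energy at ωB97M-V/def2-TZVP on geometries from B3LYP-D3(BJ)/def2-SVP in the gas phase, and a barrier is counted from the reactant at its lowest located minimum. The blind forecast that the 4-nitrophenyl member would have the lower barrier does not hold: the barrier in electronic energy above the reactant at its lowest located minimum at ωB97M-V/def2-TZVP//B3LYP-D3(BJ)/def2-SVP in the gas phase for the 4-nitrophenyl member, 18.9 kcal/mol, is higher than that for the tert-butyl member, 17.8 kcal/mol.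

B: And the size of the gap?

A: The blind forecast of 1.5 kcal/mol for the gap by which the 4-nitrophenyl member would lie below the other, both barriers taken in electronic energy above the reactant at its lowest located minimum at ωB97M-V/def2-TZVP//B3LYP-D3(BJ)/def2-SVP in the gas phase, came out 2.6 kcal/mol too large. The barrier in electronic energy above the reactant at its lowest located minimum at ωB97M-V/def2-TZVP//B3LYP-D3(BJ)/def2-SVP in the gas phase of the 4-nitrophenyl member lies 1.1 kcal/mol above that of the tert-butyl member.

B: C10 stands beside C5. What do C5-C4 and then C6-O2 look like at the saddle point, and what charges sit on the atoms they join?

A: The bond orders are of Wiberg's kind, in the IAO basis and the charges are IAO charges, at B3LYP-D3(BJ)/def2-SVP. In the calculation, the two members are about the same in the C5-C4 distance, the C6-O2 distance, the charge on C5, the charge on C6, the charge on O2 and the charge on C4, all at the transition state.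

B: How do the two bonds stand within each member?

A: At the transition state of the tert-butyl member, C6-O2 is further along than C5-C4, and C6-O2 is further along than C5-C4 at the transition state of the 4-nitrophenyl member. As for the place on the path, the transition state is early in both members.

B: Where does the step end, once carbon dioxide has gone?

A: For the separated products, the reaction energy in electronic energy between the separate, relaxed molecules of the two sides at ωB97M-V/def2-TZVP//B3LYP-D3(BJ)/def2-SVP in the gas phase for the tert-butyl member, -44.6 kcal/mol, is higher than that for the 4-nitrophenyl member, -47.5 kcal/mol.

B: And at the level of the geometries?

A: The calculation gives a barrier for the tert-butyl member of 13.0 kcal/mol in electronic energy above the reactant at its lowest located minimum at B3LYP-D3(BJ)/def2-SVP in the gas phase. Beside it stands a barrier for the 4-nitrophenyl member of 14.0 kcal/mol in electronic energy above the reactant at its lowest located minimum at B3LYP-D3(BJ)/def2-SVP in the gas phase.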